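We stand at the reactant end of the path, with two separate molecules on the board and every bond still as drawn: `[CH2:5]=[S+:8][O-:3].C/[CH:4]=[CH:2]\C=O>>C[C@@H:4]1[CH2:5][S:8][O:3][C@@H:2]1C=O`. As drawn, from left to right, this step is a 1,3-dipolar cycloaddition of a sulfine (a thiocarbonyl oxide) to an alkene.

Let us read the left side atom by atom. In the sulfine, S8 is the middle atom: it carries the positive formal charge, it is doubly bonded to the methylene carbon C5, and it is singly bonded to O3, which carries the negative formal charge. In the alkene, C4 and C2 share the double bond; C4 bears the methyl group, C2 bears the formyl group, and the two groups are drawn cis.

Now the right side. C4 still bears its methyl group and C2 its formyl group, and the three atoms of the sulfine now stand in a ring with them. Walking round it we pass C4, C5, S8, O3 and C2 and arrive back at C4, so the ring has five atoms. Two bonds form, C5-C4 and O3-C2. C5-S8 drops to a single bond, and C4-C2 drops to a single bond. S8 and O3 carry no formal charge on the right. The transition state between the two sides is exo, with the formyl group s-cis to the reacting C4-C2 double bond.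

Two conventions go on the board next. For the bonds, bond orders are Wiberg bond orders in the IAO basis. For the energies, what follows is electronic energy at B3LYP-D3(BJ)/def2-SVP in the gas phase wherever nothing else is named, with each barrier counted from the complex of the two partners.

We keep our eyes on C5 and C4, and on O3 and C2: 2% into the stretch of the path in which the bonds change, the electronic energy at B3LYP-D3(BJ)/def2-SVP in the gas phase stands at 7.4 kcal/mol above the complex of the two partners; C5-C4 is 2.63 Å long (bond order 0.07), O3-C2 is 2.66 Å long (0.04).

Where does the transition state lie? The transition state comes at 36% of the stretch of the path in which the bonds change, and judged by how far the bond changes have come, the transition state is early. For the climb to that saddle point the calculation finds a barrier of 16.6 kcal/mol in electronic energy above the complex of the two partners at B3LYP-D3(BJ)/def2-SVP in the gas phase. Right beside it stands a barrier of 25.2 kcal/mol in electronic energy above the complex of the two partners at ωB97M-V/def2-TZVP//B3LYP-D3(BJ)/def2-SVP in the gas phase.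

Do the two new bonds change together, or one after the other? Along the path C5-C4 changes before O3-C2. On this stretch, C5-C4 reaches half of its change at 36% of the stretch of the path in which the bonds change, and O3-C2 reaches half of its change at 64% of that stretch. The path has a single stage.

What do C5-C4 and O3-C2 look like on the far side of the saddle point? 51% into the stretch of the path in which the bonds change, the electronic energy at B3LYP-D3(BJ)/def2-SVP in the gas phase stands at 11.6 kcal/mol above the complex of the two partners; C5-C4 is 1.75 Å long (bond order 0.78), O3-C2 is 2.37 Å long (0.37).

Note that the point at 51% of that stretch is not the path's end: its energy stands 44.5 kcal/mol above the minimum at the product end of the path. Over the whole path the calculation gives a reaction energy in electronic energy between the minima at the two ends of the path at B3LYP-D3(BJ)/def2-SVP in the gas phase that comes to -32.9 kcal/mol. Oxidised sulfur needs a larger basis than def2-SVP. This step's reaction energy is better taken from ωB97M-V/def2-TZVP, which on the same geometries gives -27.9 kcal/mol.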